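`C/[N:2]=[N:7]/O.[CH3:6][CH3:8]`

Notes to self on this step. N7-H6 and N2-H8 are the two new bonds; C6-H6 and C8-H8 are the two that break. In `C/[N:2]=[N:7]/O`, N2 carries the methyl group and N7 the hydroxyl group, and the two nitrogens are joined by a double bond as drawn. Both hydrogens come off `[CH3:6][CH3:8]`, one from each carbon: H6 goes from C6 to N7, and H8 goes from C8 to N2. C8-C6 rises to a double bond. N7-N2 drops to a single bond. The methyl and hydroxyl groups stay where they are, and no carbon-nitrogen bond forms, so two molecules go in and two come out: `CNNO` and `C=C`.

At the saddle point the reacting atoms form a ring of six atoms, running N7, H6, C6, C8, H8, N2 and back to N7. That saddle point and the minima on both sides were optimised at B3LYP-D3(BJ)/def2-SVP. Every other level here is a single point on those structures.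

What does this step cost at each of the four levels? And how far does each number stand from the one at the geometry's own level?

Barriers are counted from the separated molecules; unless something else is named they are given in electronic energy, in the gas phase, at B3LYP-D3(BJ)/def2-SVP. Starting from the geometry's own level, the calculation gives a barrier of 50.8 kcal/mol in electronic energy above the separated molecules at B3LYP-D3(BJ)/def2-SVP in the gas phase. Next I take the dispersion term away and keep the basis set, and that single point has a barrier of 55.9 kcal/mol in electronic energy above the separated molecules at B3LYP/def2-SVP//B3LYP-D3(BJ)/def2-SVP in the gas phase. Now a different method and a different basis set: this single point comes out with a barrier of 57.0 kcal/mol in electronic energy above the separated molecules at M06-2X/def2-TZVP//B3LYP-D3(BJ)/def2-SVP in the gas phase. With that basis set kept and the method changed once again, the calculation arrives at a barrier of 59.2 kcal/mol in electronic energy above the separated molecules at ωB97M-V/def2-TZVP//B3LYP-D3(BJ)/def2-SVP in the gas phase.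

Now the two sides of the reaction, in the same order. Setting products against reactants, the geometry's own level has a reaction energy in electronic energy between the separate, relaxed molecules of the two sides at B3LYP-D3(BJ)/def2-SVP in the gas phase that comes to 28.2 kcal/mol. With the dispersion term gone, there is a reaction energy in electronic energy between the separate, relaxed molecules of the two sides at B3LYP/def2-SVP//B3LYP-D3(BJ)/def2-SVP in the gas phase that comes to 28.7 kcal/mol. The next single point yields a reaction energy in electronic energy between the separate, relaxed molecules of the two sides at M06-2X/def2-TZVP//B3LYP-D3(BJ)/def2-SVP in the gas phase that comes to 25.2 kcal/mol. The last one yields a reaction energy in electronic energy between the separate, relaxed molecules of the two sides at ωB97M-V/def2-TZVP//B3LYP-D3(BJ)/def2-SVP in the gas phase that comes to 25.9 kcal/mol.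

Back to the barrier, each level now held against the geometry's own. What does the dispersion term do to it? At B3LYP-D3(BJ)/def2-SVP, in electronic energy, the D3(BJ) dispersion term lowers the barrier, counted from the separated molecules, by 5.1 kcal/mol. Taking the next single point, in electronic energy in the gas phase, the change from B3LYP-D3(BJ)/def2-SVP to M06-2X/def2-TZVP//B3LYP-D3(BJ)/def2-SVP raises the barrier, counted from the separated molecules, by 6.2 kcal/mol. And for the last one, in electronic energy in the gas phase, the change from B3LYP-D3(BJ)/def2-SVP to ωB97M-V/def2-TZVP//B3LYP-D3(BJ)/def2-SVP raises the barrier, counted from the separated molecules, by 8.4 kcal/mol.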